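In `c1(ccccc1)CCOc1c(cccc1)[C:9](n1ccnc1)=[CH2:6].C[C:4](C)C>>c1ccc(CCOc2c([C:9]([CH2:6][C:4](C)(C)C)n3ccnc3)cccc2)cc1`, one bond has to be made, C6-C4, and no bond has to be broken. In the substrate, C6 and C9 are joined by a double bond, and in the product C6-C9 becomes a single bond. The change drawn is an attack of a carbon radical on the methylene carbon of a vinyl arene.

Which groups sit on the reacting atoms? C6 is a methylene carbon with two hydrogens. C9 carries a five-membered ring with two nitrogens, attached through one of them, and a benzene ring. The neighbouring carbon of that benzene ring holds an ether oxygen, and from the oxygen a two-carbon chain runs to a phenyl ring. C4, the radical centre of the tert-butyl radical, carries three methyl groups. In the product, the radical centre is drawn on C9.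

How far apart do C6 and C4 stand at the saddle point? The computed saddle point has C6-C4 of length 2.31 Å at the saddle, beside C6-C4 measuring 1.56 Å at the product end of the path.

And what happens to the double bond between C6 and C9 across the three structures? They show a C6-C9 separation of 1.33 Å at the reactant end, C6-C9 measuring 1.36 Å at the transition state and C6-C9 measuring 1.49 Å at the path's product end.

That leaves the energies. For these, the zero is the partners' complex, in gas-phase electronic energy. The energies and coordinates stem from a neural network potential, OrbMol v2.

How high is the climb to the transition state? The computation gives a barrier of 5.6 kcal/mol. Just one starting arrangement and conformer of the partners was followed.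

And where does the step finish? The product side comes with a reaction energy of -26.6 kcal/mol, from one end of the path to the other. The potential approximates ωB97M-V with def2-TZVPD.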